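A: The bonds to make and break in `CC(=O)[C:7]1([Se@@:3](C)=[O:1])CC[CH2:4]1>>CC(=O)[C:7]1=[CH:4]CC1.C[Se:3][OH:1]` are three: H4-O1 forms, H4-C4 breaks and C7-Se3 breaks.

B: What do the structures give us to work with?

A: As drawn, from left to right, this step is a selenoxide syn elimination. In `CC(=O)[C:7]1([Se@@:3](C)=[O:1])CC[CH2:4]1`, C7 and C4 are neighbours in a four-membered ring. C7 bears the acetyl group and Se3, Se3 carries a methyl group and O1, and H4 is bonded to C4.

B: Where does H4 end up?

A: On O1, in `C[Se:3][OH:1]`, where O1 stays bonded to Se3 and Se3-O1 drops to a single bond. The other product, `CC(=O)[C:7]1=[CH:4]CC1`, keeps the four-membered ring and the acetyl group, and C4-C7 rises to a double bond.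

B: So H4 has to travel from C4 to O1. Which atoms make up the ring at the transition state?

A: H4, O1, Se3, C7 and C4, a ring of five atoms.

B: On what footing do we count along the path?

A: What follows is electronic energy at B3LYP-D3(BJ)/def2-SVP in the gas phase, with each barrier counted from the minimum at the reactant end of the path, wherever nothing else is named. The charges are IAO charges and the bond orders are of Wiberg's kind, in the IAO basis. Look at H4 between C4 and O1, and at C7-Se3. At 4% of the stretch of the path in which the bonds change, the electronic energy at B3LYP-D3(BJ)/def2-SVP in the gas phase is 2.9 kcal/mol above the minimum at the reactant end of the path, with H4-O1 at 2.06 Å (bond order 0.05), H4-C4 at 1.10 Å (0.90), C7-Se3 at 2.18 Å (0.70).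

B: Where on the way does the transition state lie?

A: 60% of the stretch of the path in which the bonds change lies before the transition state.

B: How high does it stand?

A: The calculation gives a barrier of 16.6 kcal/mol at B3LYP-D3(BJ)/def2-SVP in the gas phase, in electronic energy, above the minimum at the reactant end of the path. The same transition state carries a barrier of 25.7 kcal/mol at ωB97M-V/def2-TZVP//B3LYP-D3(BJ)/def2-SVP in the gas phase, in electronic energy, above the minimum at the reactant end of the path.

B: And how far have the three bonds come at that point?

A: At the transition state the three forming and breaking bonds stand, on average, at 49% of their change in bond order; under 40% counts as early and over 60% as late, so it is central; the per cent of the stretch measures something else, the place on the way.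

B: Do H4-C4 and H4-O1 change together or one after the other?

A: Along the path H4-C4 and H4-O1 change together. At the transition state, H4-C4 and H4-O1 are about equally far along.

B: And C7-Se3, at what place on the path is it half changed?

A: C7-Se3 is half changed at 56% of the stretch of the path in which the bonds change.

B: Now turn to H4 and to C7-Se3 on the far side of the transition state.

A: At 75% of the stretch of the path in which the bonds change, the electronic energy at B3LYP-D3(BJ)/def2-SVP in the gas phase is 8.4 kcal/mol above the minimum at the reactant end of the path, with H4-O1 at 1.01 Å (bond order 0.73), H4-C4 at 1.69 Å (0.13), C7-Se3 at 2.69 Å (0.14). The path goes on beyond the point at 75% of that stretch: the energy there is still 12.2 kcal/mol above the minimum at the product end of the path. The calculation finds a reaction energy of -3.8 kcal/mol at B3LYP-D3(BJ)/def2-SVP in the gas phase, in electronic energy, between the minima at the two ends of the path.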